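`O=[C:9]=[C:8](F)F.CN(C)C(=O)C[C:6]#[CH:1]`

C8-C6 and C9-C1 have to be made. C8-C9 drops to a single bond. C1-C6 goes from a triple to a double bond. The step as drawn, for reference: `O=[C:9]=[C:8](F)F.CN(C)C(=O)C[C:6]#[CH:1]>>CN(C)C(=O)C[C:6]1=[CH:1][C:9](=O)[C:8]1(F)F`. The step drawn here, read from left to right, is a [2+2] cycloaddition of a ketene with an alkyne to a cyclobutenone.

Getting the atoms straight for later. In the ketene, C9 is the central carbon, double-bonded to the oxygen and to C8, and C8 carries the two fluorines. In the alkyne, C1 is the terminal carbon with its hydrogen, C6 is the internal one, and a methylene group links C6 to the dimethylamide group. The pairing comes straight from the drawing: C8 goes to C6, C9 goes to C1.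

The product as drawn holds a four-membered ring. Going round it: C6, C1, C9, C8, and back to C6. The ring double bond is C1-C6, the carbonyl oxygen stays on C9, both fluorines stay on C8, and the dimethylamide group hangs from C6 through its methylene.

What the drawing leaves open is the path itself. I want two things from the calculation: the place of the transition state, and how the two new bonds share out their change.

Conventions for all of this: what follows is electronic energy at B3LYP-D3(BJ)/def2-SVP in the gas phase, with each barrier counted from the complex of the two partners, wherever nothing else is named. By bond order is meant the Wiberg bond order in the IAO basis, by charge the IAO charge.

Where does the transition state lie? The transition state lies at 17% of the stretch of the path in which the bonds change. Look at C9 and C1 there, and at C8 and C6: 17% of the way along the stretch of the path in which the bonds change, the electronic energy at B3LYP-D3(BJ)/def2-SVP in the gas phase lies 7.2 kcal/mol above the complex of the two partners; C8-C6 measures 2.81 Å (bond order 0.07), C9-C1 measures 1.98 Å (0.34). The calculation puts the climb at a 7.2 kcal/mol barrier above the complex of the two partners, in electronic energy at B3LYP-D3(BJ)/def2-SVP in the gas phase. Beside it stands a 10.6 kcal/mol barrier above the complex of the two partners, in electronic energy at ωB97M-V/def2-TZVP//B3LYP-D3(BJ)/def2-SVP in the gas phase.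

How far have the forming bonds come at that saddle point? At the transition state the two forming bonds stand, on average, at 20% of their change in bond order; under 40% counts as early and over 60% as late, so it is early; the per cent of the stretch measures something else, the place on the way.

Do the two new bonds change together or one after the other? Along the path C9-C1 changes before C8-C6. At what place on the stretch is each of them half changed? C9-C1 is half changed at 22% of the stretch of the path in which the bonds change, and C8-C6 is half changed at 68% of that stretch.

The path runs in two stages through a single transition state, with no minimum between them.

Now the pair C8 and C6, with C9 and C1 beside them: 51% of the way along the stretch of the path in which the bonds change, the electronic energy at B3LYP-D3(BJ)/def2-SVP in the gas phase lies 0.0 kcal/mol above the complex of the two partners; C8-C6 measures 2.51 Å (bond order 0.30), C9-C1 measures 1.55 Å (0.82). The path goes on beyond the point at 51% of that stretch: the energy there is still 66.5 kcal/mol above the minimum at the product end of the path. The whole path comes to a reaction energy of -66.5 kcal/mol between the minima at the two ends of the path, in electronic energy at B3LYP-D3(BJ)/def2-SVP in the gas phase.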